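`C/[C:3](C1CC1)=[S+:6]\[O-:8].FC(F)(F)[C:4]#[C:1]C(F)(F)F`

The carbon C3 carries a methyl group and a cyclopropyl group and is double-bonded to S6, which bears a formal positive charge and is joined to O8, which bears a formal negative charge. Across the triple bond C4-C1, each carbon carries a trifluoromethyl group. As drawn, the reaction is `C/[C:3](C1CC1)=[S+:6]\[O-:8].FC(F)(F)[C:4]#[C:1]C(F)(F)F>>C[C@@:3]1(C2CC2)[S:6][O:8][C:1](C(F)(F)F)=[C:4]1C(F)(F)F`. The step drawn here, read from left to right, is a 1,3-dipolar cycloaddition of a sulfine (a thiocarbonyl oxide) to an alkyne. C3-C4 and O8-C1 are the two new bonds, C3-S6 drops to a single bond, and the C4-C1 triple bond drops to a double bond. The product is a ring of five atoms: C3, S6, O8, C1 and C4.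

From the structures, one would expect the methyl and cyclopropyl groups to make C3 electron rich. The trifluoromethyl groups should make the alkyne strongly electron poor. The forecaster reasoned that this pairing should lower the barrier. It expected bending the trifluoromethyl groups away from linearity to cost some energy at the transition state. For the overall step, the forecaster reasoned that two new sigma bonds should replace the alkyne pi bond and the carbon-sulfur pi bond. It expected the step to run downhill. The forecaster expected less release than in an all-carbon cycloaddition, on the premise that the sulfur-oxygen bond would drop to a single bond, which is mistaken for the structures as drawn, where that bond is single on both sides. It judged that the trifluoromethyl groups should stabilize the new alkene only slightly.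

On the convention used from here on, barriers are counted from the separated molecules; unless something else is named they are given in electronic energy, in the gas phase, at ωB97M-V/def2-TZVP//B3LYP-D3(BJ)/def2-SVP. The calculation gives the step a barrier of 13.8 kcal/mol in electronic energy above the separated molecules at ωB97M-V/def2-TZVP//B3LYP-D3(BJ)/def2-SVP in the gas phase. The blind forecast of 17.0 kcal/mol for the barrier in electronic energy above the separated molecules at ωB97M-V/def2-TZVP//B3LYP-D3(BJ)/def2-SVP in the gas phase lies 3.2 kcal/mol over the calculated value.

The same saddle point also carries a barrier of 19.8 kcal/mol in electronic energy above the complex of the two partners at ωB97M-V/def2-TZVP//B3LYP-D3(BJ)/def2-SVP in the gas phase. The gap between the two zeros can also be read at the level of the geometries. Counted from the complex of the two partners the barrier in electronic energy at B3LYP-D3(BJ)/def2-SVP in the gas phase is 10.5 kcal/mol higher than counted from the separated molecules. One caution: in a basis of this size each partner borrows the other's basis functions once the two are close, which lowers the complex and the transition state by a few kcal/mol against the separated molecules (basis-set superposition).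

Next comes the level of theory. With the saddle point and the minima on both sides kept as optimised at B3LYP-D3(BJ)/def2-SVP, the barrier in electronic energy above the separated molecules in the gas phase comes to 3.4 kcal/mol at B3LYP-D3(BJ)/def2-SVP, 3.7 kcal/mol at B3LYP-D3(BJ)/6-31G(d), 13.6 kcal/mol at B3LYP-D3(BJ)/def2-TZVP, 6.8 kcal/mol at M06-2X/6-311+G(d,p) and 13.8 kcal/mol at ωB97M-V/def2-TZVP. Keeping the method and changing the basis gives two shifts. Going from B3LYP-D3(BJ)/def2-SVP to B3LYP-D3(BJ)/6-31G(d)//B3LYP-D3(BJ)/def2-SVP, in electronic energy in the gas phase, moves the barrier, counted from the separated molecules, by 0.2 kcal/mol, which counts as about the same. Going from B3LYP-D3(BJ)/def2-SVP to B3LYP-D3(BJ)/def2-TZVP//B3LYP-D3(BJ)/def2-SVP, in electronic energy in the gas phase, raises the barrier, counted from the separated molecules, by 10.2 kcal/mol. Changing the method and the basis gives a third. Going from B3LYP-D3(BJ)/def2-SVP to M06-2X/6-311+G(d,p)//B3LYP-D3(BJ)/def2-SVP, in electronic energy in the gas phase, raises the barrier, counted from the separated molecules, by 3.4 kcal/mol.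

What remains is where the step leads. The step has a reaction energy of -55.6 kcal/mol in electronic energy between the separate, relaxed molecules of the two sides at ωB97M-V/def2-TZVP//B3LYP-D3(BJ)/def2-SVP in the gas phase. The path has a reaction energy of -49.5 kcal/mol in electronic energy between the minima at the two ends of the path at ωB97M-V/def2-TZVP//B3LYP-D3(BJ)/def2-SVP in the gas phase. The same path also has a reaction energy of -56.3 kcal/mol in electronic energy between the minima at the two ends of the path at B3LYP-D3(BJ)/def2-SVP in the gas phase. The blind forecast of -36.0 kcal/mol for the reaction energy in electronic energy between the separate, relaxed molecules of the two sides at ωB97M-V/def2-TZVP//B3LYP-D3(BJ)/def2-SVP in the gas phase lies 19.6 kcal/mol over the calculated value.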